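`C[C@H:4]1[C:3](=[O:7])[CH2:1][CH:8]=[C:6]1C(F)(F)F`

A methyl group stands on C4 and a trifluoromethyl group on C6 in the reaction as drawn, `C[C@H:4]1[C:3](=[O:7])[CH2:1][CH:8]=[C:6]1C(F)(F)F>>C/[CH:4]=[C:6](/C(F)(F)F)[CH:8]=[CH2:1].[C-:3]#[O+:7]`. The step drawn here, read from left to right, is a cheletropic loss of carbon monoxide from a cyclic ketone to a diene. The reactant `C[C@H:4]1[C:3](=[O:7])[CH2:1][CH:8]=[C:6]1C(F)(F)F` has a ring of five carbon atoms, running C3, C1, C8, C6, C4 and back to C3. C3 is the carbonyl carbon: it is doubly bonded to O7 and has two ring neighbours. One neighbour, C1, is a methylene carbon with two hydrogens. The other, C4, is a stereocentre that bears the methyl group and one hydrogen, and it is also bonded to C6. The ring double bond joins C6 to C8. C8 bears one hydrogen, and C6 bears the trifluoromethyl group, which stands on the ring carbon next to C4. Two bonds break, C4-C3 and C1-C3, and these are the two ring bonds at the carbonyl carbon. C3 departs with O7 as carbon monoxide, `[C-:3]#[O+:7]`, a molecule of two atoms with a formal negative charge on C3 and a formal positive charge on O7; C3-O7 rises to a triple bond. No bond is drawn between atoms that were unbonded in the reactant. In the carbon chain that remains, C4-C6 rises to a double bond, C8-C1 rises to a double bond, and C6-C8 drops to a single bond. The open-chain diene `[CH2:1]=[CH:8]/[C:6](=[CH:4]\C)C(F)(F)F` has C4 as a doubly bonded carbon with its methyl group and one hydrogen, and C1 as a methylene end. Geometries from B3LYP-D3(BJ)/def2-SVP; on them electronic energies in the gas phase, barriers from the reactant at its lowest located minimum. Between M06-2X/def2-TZVP and ωB97M-V/def2-TZVP this step's barrier moves by +2.4 kcal/mol: from 56.1 kcal/mol to 58.5 kcal/mol. Its class, 378 steps computed alike, has a median of +2.4 kcal/mol for that change, with eight of ten from +2.0 kcal/mol to +2.7 kcal/mol: this step lies inside that span. What to allow for on a next step of this class computed alike: 0.4 kcal/mol around the barrier at M06-2X/def2-TZVP with the class's median added, as in eight of ten or more of these steps. For this step the sum is 58.5 kcal/mol and the barrier at ωB97M-V/def2-TZVP 58.5 kcal/mol: 0.0 kcal/mol apart, within the allowance.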